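What does this reaction look like bond by bond, and what barrier does it have?

Start from the drawing and read off which groups sit on each reacting atom: `[CH:8]#[N+:1][O-:6].CC(=O)O[CH:5]=[C:3](C)C>>CC(=O)O[C@H:5]1[CH:8]=[N:1][O:6][C:3]1(C)C`. The step drawn here, read from left to right, is a 1,3-dipolar cycloaddition of a nitrile oxide to an alkene.

The nitrile oxide, `[CH:8]#[N+:1][O-:6]`, is a chain of three heavy atoms: C8, N1 and O6. C8 carries one hydrogen and is joined to N1 by a triple bond. N1 stands in the middle of the chain with a formal positive charge, and O6 stands at the other end with a formal negative charge.

The alkene, `CC(=O)O[CH:5]=[C:3](C)C`, is the acetate ester of an enol, and its double bond joins C5 and C3. C5 carries one hydrogen and the ester oxygen of the acetate group. C3 carries two methyl groups and no hydrogen. The two alkene carbons therefore differ in what they bear: an oxygen and a hydrogen on one, two carbons on the other.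

Now the changes, bond by bond. The carbon end of the chain meets the alkene carbon with the acetate group: C8-C5 forms. The oxygen end meets the alkene carbon with the two methyl groups: O6-C3 forms. C5-C3 drops to a single bond. C8-N1 is drawn triple on the left and double on the right. N1-O6 is drawn single on both sides, and the formal charges on N1 and O6 are absent from the right-hand side.

The product, `CC(=O)O[C@H:5]1[CH:8]=[N:1][O:6][C:3]1(C)C`, holds one new five-membered ring of C5, C8, N1, O6 and C3, with C5 drawn as a stereocentre. C5 keeps its hydrogen and acetate group, C3 keeps its two methyl groups and now bears O6, and C8 keeps its hydrogen.

In this class two molecules meet at the saddle point; level, geometries and harmonic frequencies: B3LYP-D3(BJ)/def2-SVP; ideal gases, 298.15 K, 1 atm each; barriers count from the separated molecules. A Gibbs free energy of activation adds to the electronic barrier the changes in zero-point energy, thermal enthalpy and, times minus the temperature, entropy. The barrier goes from 10.7 kcal/mol in electronic energy to 23.3 kcal/mol in free energy: by +12.6 kcal/mol. The entropy term alone comes to +12.3 kcal/mol: at the saddle point two molecules move as one unit, and free motion has turned into vibration. Over 1,460 counted reactions of the class: a median of +13.2 kcal/mol, +11.6 kcal/mol to +14.5 kcal/mol for four in five; here it lies inside that range. Adding 13.2 kcal/mol to the electronic barrier of each of these reactions gave the one in free energy to within 1.6 kcal/mol in at least four cases in five: the margin to keep. This reaction's own sum, 23.9 kcal/mol, misses the computed 23.3 kcal/mol by 0.6 kcal/mol: inside the margin.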